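`C=[C:1]([C:5](=[NH2+])O[CH2-:2])[CH3:4]`

A methyl group and a methylene end sit on C1, and a second methylene carbon, C2, lies three bonds away from C1 in `C=[C:1]([C:5](=[NH2+])O[CH2-:2])[CH3:4]>>C=[C:1]=[C:5](N)O[CH2:2][CH3:4]`. Sorted by what happens to the bonds, this step stands with steps that start from one molecule, from a public data set, recomputed alike, in which likewise a carbon-carbon bond forms, a carbon-carbon bond breaks, a carbon-carbon single bond becomes a double bond and a carbon-nitrogen double bond becomes a single bond. The sorting looks at the changing bonds and at which of them share an atom, at nothing beyond in the molecule; the members hold up to 9 non-hydrogen atoms.

What stands at each reacting atom? C1 is an alkene carbon: it bears the methyl carbon C4, the methylene end through a double bond, and C5. C5 bears the nitrogen through a double bond and also an oxygen, and this oxygen leads on to C2, a methylene carbon with a formal negative charge. The nitrogen carries two hydrogens and the formal positive charge. The two charges cancel, and the molecule is neutral overall.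

Which bonds change? C2-C4 forms, so the methyl carbon ends up on C2. C4-C1 breaks. C5-C1 rises to a double bond, and the carbon-nitrogen double bond drops to a single bond.

What is new in the product? C1 now bears two double bonds, one to the methylene end and one to C5. C5 bears an amino group beside the oxygen, and C2 and C4 make up an ethyl group on that oxygen. The formal charges are gone.

Gas phase, electronic energies, barriers from the minimum at the reactant end of the path; the geometries come from B3LYP-D3(BJ)/def2-SVP.

-6.1 kcal/mol: by so much this step's barrier moves from B3LYP-D3(BJ)/def2-SVP, 42.6 kcal/mol, to ωB97M-V/def2-TZVP, 36.5 kcal/mol. Among the 38 steps of its class computed alike the median move is +0.7 kcal/mol; between -3.6 kcal/mol and +3.0 kcal/mol lie eight of ten: this step lies under the lower end of that span. The class moves by +0.7 kcal/mol in the median, by less than its allowance; on a single step the median may help or not; for a next step of this class computed alike, add the class's median to its barrier at B3LYP-D3(BJ)/def2-SVP and allow 4.3 kcal/mol either way for the barrier at ωB97M-V/def2-TZVP: in the class itself that held for eight of ten or more of the steps. Two distances for this step: 6.1 kcal/mol between its barriers at B3LYP-D3(BJ)/def2-SVP and at ωB97M-V/def2-TZVP as they stand, 6.8 kcal/mol once the median is added (43.3 kcal/mol): the latter is outside the allowance; for this one step adding the median widens the miss. The 38 steps counted include this step.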